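`O=C1CC[CH:3]=[C:1]1Br.N#Cc1cccc([C:9](=[O:10])[O:7][OH:4])c1`

Which bonds have to be made and which broken among C1, C3, O4, H4, O7 and O10? You can read them off this reaction: `O=C1CC[CH:3]=[C:1]1Br.N#Cc1cccc([C:9](=[O:10])[O:7][OH:4])c1>>O=C1CC[C@H:3]2[C@:1]1(Br)[O:4]2.N#Cc1cccc([C:9]([OH:10])=[O:7])c1`. As drawn, from left to right, this step is an epoxidation of an alkene by a peracid (the Prilezhaev reaction). You have three new bonds to find on the product side: C3-O4, C1-O4 and H4-O10. Two bonds are gone: O4-H4 and O4-O7.

What are the molecules on the left? One is a ketone in a five-membered ring, with a carbon-carbon double bond between C1 and C3. C1 carries the bromine and is joined to the ketone carbon; C3 carries one hydrogen and is joined to a ring methylene. Its partner is the peracid, a benzene ring with a cyano group and, meta to that, the peracid group. In that group C9 stands on the ring, holds O10 by a double bond and O7 by a single one, and O7 is joined to O4, which carries H4.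

And on the right? O4 passes from O7 to C1 and C3 and bridges them in a three-membered ring, and C3-C1 drops to a single bond. That product is an epoxide, and it shares the C3-C1 bond with the ketone ring. Where does H4 end up? H4 passes from O4 to O10. C9-O10 drops to a single bond and O7-C9 rises to a double bond. The other product is a carboxylic acid, with O7 as its carbonyl oxygen and O10 as its hydroxyl oxygen.

Each reaction energy is taken between the separate, relaxed molecules of the two sides; only the level of the energy changes: the geometries are those of B3LYP-D3(BJ)/def2-SVP; the comparison is of electronic energies in the gas phase. At B3LYP-D3(BJ)/def2-SVP this step's reaction energy is -44.1 kcal/mol; at ωB97M-V/def2-TZVP it is -46.7 kcal/mol: the reaction energy shifts by -2.6 kcal/mol. For this class (503 counted steps), shifts run from -2.8 kcal/mol to -1.4 kcal/mol in eight cases of ten, with a median of -2.0 kcal/mol; this step is among those counted and lies inside that span. On a further step of the class, the estimate of the reaction energy at ωB97M-V/def2-TZVP is the value at B3LYP-D3(BJ)/def2-SVP less 2.0 kcal/mol, allowing 0.8 kcal/mol, as far as that span reaches from the median; the margin is on the shift between the two levels alone, not on how accurate either level is. Worked on this step, -44.1 kcal/mol less 2.0 kcal/mol makes -46.1 kcal/mol; the calculation at ωB97M-V/def2-TZVP has -46.7 kcal/mol, 0.6 kcal/mol away, inside the margin.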